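`C[S@@:9]([CH2:5][CH3:3])=[N:1]S(=O)(=O)c1ccc(Br)cc1`

H3-N1 has to be made, and H3-C3 and C5-S9 have to be broken, in `C[S@@:9]([CH2:5][CH3:3])=[N:1]S(=O)(=O)c1ccc(Br)cc1>>[CH2:3]=[CH2:5].C[S:9][NH:1]S(=O)(=O)c1ccc(Br)cc1`. As drawn, from left to right, this step is a syn elimination of a sulfilimine over five centres, the nitrogen taking the beta hydrogen, giving an alkene and a sulfenamide.

On the left stands a single molecule, `[CH3:3][CH2:5][S@:9](C)=[N:1]S(=O)(=O)c1ccc(Br)cc1`. Its centre is the sulfur atom S9, drawn with a double bond to N1 and with two carbon groups attached, a methyl and an ethyl. The ethyl group is attached through its methylene carbon, C5, which carries two hydrogens. The end carbon of that group, C3, carries three hydrogens, and H3 is one of them. N1 bears a sulfonyl group, whose sulfur has two oxygens and a benzene ring with a bromine para to the sulfonyl group. S9 is drawn with a defined configuration, and the drawing has no formal charges.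

On the right stand two molecules. The smaller one is ethylene, `[CH2:3]=[CH2:5]`, built from C3 and C5, with two hydrogens on each carbon. C3-C5 rises to a double bond. The other is the sulfenamide, `C[S:9][NH:1]S(=O)(=O)c1ccc(Br)cc1`. Its S9 has two partners, a methyl carbon and N1, and the bond from sulfur to nitrogen is drawn single. Its sulfur carries no configuration mark. H3 passes from C3 to N1, which then has three partners: S9, the former H3 and the sulfonyl sulfur.

Both levels are run on one set of geometries, from B3LYP-D3(BJ)/def2-SVP; the comparison is of electronic energies in the gas phase; by reaction energy is meant the difference between the separate, relaxed molecules of the two sides. The reaction energy of this step is -5.1 kcal/mol at B3LYP/def2-SVP, 0.8 kcal/mol at B3LYP-D3(BJ)/def2-SVP, a shift of +5.9 kcal/mol; so the reaction energy changes sign with the level. In this class, with 39 steps counted, the same change of level shifts the reaction energy by +6.6 kcal/mol in the median, by +5.8 kcal/mol to +9.8 kcal/mol in eight of ten; among those counted, this step lies inside that span. For a further step in this class, the reaction energy at B3LYP-D3(BJ)/def2-SVP is estimated as the one at B3LYP/def2-SVP plus 6.6 kcal/mol; 3.2 kcal/mol is the margin, that span's farthest reach from its median; the margin is on the shift between the two levels alone, not on how accurate either level is. For this step the rule yields -5.1 kcal/mol plus 6.6 kcal/mol, that is 1.5 kcal/mol; the calculation at B3LYP-D3(BJ)/def2-SVP has 0.8 kcal/mol; the two values lie 0.7 kcal/mol apart, inside the margin.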